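What happens to this hexadiene with its two methoxy groups as it reacts, and how high is the barrier on the way?

Good question; let us begin with the drawing, `CO[C@H:7]([CH:3]=[CH2:9])[C@H:6](OC)[CH:8]=[CH2:4]>>CO/[CH:7]=[CH:3]\[CH2:9][CH2:4]/[CH:8]=[CH:6]\OC`. C7 and C6 are bonded to each other, and each of them carries a methoxy group and a hydrogen. C7 also carries a vinyl group, with C3 attached to it and C9 at the far end. C6 carries the other vinyl group, with C8 attached to it and C4 at the far end. The two methoxy groups sit directly on the carbons of the bond that breaks, and the two alkene ends, C9 and C4, are the atoms that meet. Reading across the arrow, C7-C6 breaks and C9-C4 forms. C3-C7 rises to a double bond and C6-C8 rises to a double bond, while C9-C3 and C8-C4 each drop to a single bond. Each methoxy group ends up on a carbon of a new double bond.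

The step drawn here, read from left to right, is a Cope rearrangement.

From these structures the forecaster reasoned that an oxygen on each carbon of C7-C6 would stabilise the partial radical character building there. The two donors should make that bond weaker and more willing to stretch. The forecaster expected the oxygen lone pairs of the new enol ether units to help as well. The forecaster concluded that the barrier would be lowered by both effects. The forecaster thought that C7-C6 would change before C9-C4. The forecaster expected the transition state to sit near the middle of the path because the new bond and the conjugation would still be only partly developed there. It expected a single motion through one saddle point, with no intermediate, so that the path would run in one stage.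

Now the path itself. Unless the sentence names something else, read every energy as electronic energy at B3LYP-D3(BJ)/def2-SVP in the gas phase and every barrier as measured from the minimum at the reactant end of the path, and by bond order is meant the Wiberg bond order in the IAO basis.

Keep your eye on C9-C4 and C7-C6: the point at 50% of the stretch of the path in which the bonds change has an electronic energy at B3LYP-D3(BJ)/def2-SVP in the gas phase of 28.4 kcal/mol above the minimum at the reactant end of the path, with 2.27 Å for C9-C4 (bond order 0.34), 2.15 Å for C7-C6 (0.42).

Where does the transition state lie? The transition state comes at 51% of the stretch of the path in which the bonds change. The blind forecast that the transition state would be central holds: judged by how far the bond changes have come at the transition state, 47% on average (under 40% early, over 60% late), the transition state is central; the per cent of the stretch says where it lies on the way, which is another measure. The ring of six reacting atoms at the transition state is a chair. On the form of the whole path, the blind forecast that the path would run in one stage holds: the path runs in one stage.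

Do C7-C6 and C9-C4 change together or one after the other? C7-C6 is half changed at 46% of the stretch of the path in which the bonds change, and C9-C4 is half changed at 60% of that stretch. The blind forecast that C7-C6 would change before C9-C4 along the path has the numbers leaning in its favour: they put C7-C6 ahead, though not by enough on every measure for a firm call.

How high is that saddle? The calculation gives a 35.7 kcal/mol barrier at ωB97M-V/def2-TZVP//B3LYP-D3(BJ)/def2-SVP in the gas phase, in electronic energy, above the minimum at the reactant end of the path, alongside a 28.5 kcal/mol barrier at B3LYP-D3(BJ)/def2-SVP in the gas phase, in electronic energy, above the minimum at the reactant end of the path. The blind forecast of 26.0 kcal/mol for the barrier in electronic energy above the minimum at the reactant end of the path at B3LYP-D3(BJ)/def2-SVP in the gas phase came out 2.5 kcal/mol too low.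

Look again at C9-C4 and C7-C6: the point at 100% of the stretch of the path in which the bonds change has an electronic energy at B3LYP-D3(BJ)/def2-SVP in the gas phase of 3.9 kcal/mol above the minimum at the reactant end of the path, with 1.66 Å for C9-C4 (bond order 0.92), 2.61 Å for C7-C6 (0.04).

Note that at 100% of that stretch the path is not yet at its end: the energy there lies 12.0 kcal/mol above the minimum at the product end of the path. The whole step carries a -8.1 kcal/mol reaction energy at B3LYP-D3(BJ)/def2-SVP in the gas phase, in electronic energy, between the minima at the two ends of the path.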